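`CO[C:9]1=[CH:6][C@@H:1]2[C:5](=O)[O:10][C@H:3]1[C:4](C)=[C:8]2SC>>CO[c:9]1[cH:6][cH:1][c:8](SC)[c:4](C)[cH:3]1.O=[C:5]=[O:10]`

`CO[C:9]1=[CH:6][C@@H:1]2[C:5](=O)[O:10][C@H:3]1[C:4](C)=[C:8]2OC>>CO[c:9]1[cH:6][cH:1][c:8](OC)[c:4](C)[cH:3]1.O=[C:5]=[O:10]`

The pair shown is made of two reactions of a single class: from left to right as drawn, a retro-Diels-Alder loss of carbon dioxide from the bicyclic adduct of a 2-pyrone and an alkyne each time.

Note to self: the single change is the group on C8, a methylthio group in the methylthio member and a methoxy group in the methoxy member. The rest of this note goes for both members. The left-hand side is one bicyclic molecule, a six-membered carbon ring spanned by a two-atom bridge. The bridge atoms are C5, a carbonyl carbon bonded to C1, and O10, an oxygen bonded to C3. The right-hand side is two molecules: a substituted benzene ring and carbon dioxide. C1-C5 and C3-O10 break, and no two atoms unbonded on the left are bonded on the right. O10-C5 rises to a double bond in carbon dioxide. C1-C6, C1-C8, C9-C3 and C3-C4 gain double-bond character in the benzene ring. C6-C9 and C8-C4, drawn as double bonds on the left, are benzene ring bonds on the right. On the left, the changed group sits on C8, next to C1, which is one end of the breaking C1-C5. On the right, it sits on C8 of the benzene ring, between C1 and C4.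

Lower means further towards the negative; at 1.0 kcal/mol or less apart, two reaction energies are too close to call; both reaction energies are defined alike: the difference between the separate, relaxed molecules of the two sides, with the left-hand side subtracted; structures are not part of the comparison: reactants and products are those optimised at B3LYP-D3(BJ)/def2-SVP for both levels; only the level changes; the reaction energies stay electronic and in the gas phase.

At M06-2X/def2-TZVP the methylthio member shows a reaction energy of -42.2 kcal/mol, the methoxy member one of -45.3 kcal/mol, so that the methoxy member lies 3.1 kcal/mol lower.

The methylthio member has a reaction energy of -38.9 kcal/mol at ωB97M-V/def2-TZVP, the methoxy member one of -42.2 kcal/mol; the difference comes to 3.3 kcal/mol, and the lower value belongs to the methoxy member.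

The difference, the methoxy member's reaction energy less the methylthio member's, is what a formal exchange would cost or give: the methoxy member's reaction forwards together with the methylthio member's backwards.

Putting ωB97M-V/def2-TZVP in place of M06-2X/def2-TZVP shifts the methylthio member's reaction energy by +3.3 kcal/mol and the methoxy member's by +3.1 kcal/mol; the difference between the two changes by 0.2 kcal/mol, from -3.1 kcal/mol to -3.3 kcal/mol.

From 245 reactions of this class 326 pairs were formed and counted: signs aside, the median is 2.7 kcal/mol for a reaction energy's shift and 0.2 kcal/mol for a difference's change, and 0.3 kcal/mol bounds the change in eight pairs out of ten; a lower member can be named at M06-2X/def2-TZVP in 242 pairs: at ωB97M-V/def2-TZVP the same member is lower in 228, the other in none, and the call is too close in 14; this pair is part of that count.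

In the case of one more pair from this class, the difference at ωB97M-V/def2-TZVP can be put equal to the one at M06-2X/def2-TZVP, a rule that is off by 0.3 kcal/mol or less eight times out of ten; of the 242 ranked pairs the ranking survives in 228; the 0.2 kcal/mol of a difference compares with 2.7 kcal/mol for a reaction energy on its own: at least double; what is measured is the change of level, not the error of either level.

The rule, applied to this pair, misses by 0.2 kcal/mol, within the 0.3 kcal/mol allowed; the methoxy member stays the lower member, at M06-2X/def2-TZVP and at ωB97M-V/def2-TZVP.

How often such an estimate holds was counted on some computed cases of the class; for further cases it may hold less often.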